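In `C[NH:6][C:8](=O)C#N` the nitrogen N6 carries a methyl group and a hydrogen, and it is bonded to the carbonyl carbon C8, which bears the carbonyl oxygen and a cyano group. The partner `[CH2:1]=[CH2:4]` is ethene, two methylene ends C1 and C4 joined by a double bond, with hydrogens as the only substituents. The product `C[NH:6][CH2:4][CH2:1][C:8](=O)C#N` holds the two ethene carbons between N6 and C8. Reading from one side to the other, C1-C8 forms, C4-N6 forms, N6-C8 breaks, and C4-C1 drops to a single bond. The methyl group stays on N6, and the carbonyl oxygen and the cyano group stay on C8. All four changes belong to the same step, and at the saddle point the reacting atoms C1, C4, N6 and C8 form a ring of four atoms. The saddle point and the minima on both sides of it were optimised at B3LYP-D3(BJ)/def2-SVP in the gas phase; every other level enters as a single point on those structures. Two things are open. How high does the saddle point of this insertion stand above ethene and the amide? And what does each of the other levels make of that height? As to conventions, barriers are counted from the separated molecules; unless something else is named they are given in electronic energy, in the gas phase, at B3LYP-D3(BJ)/def2-SVP. For the height itself, keeping the structures of the saddle point and of the minima on both sides as B3LYP-D3(BJ)/def2-SVP gave them, the barrier in electronic energy above the separated molecules in the gas phase is 50.7 kcal/mol at B3LYP-D3(BJ)/def2-SVP, 54.1 kcal/mol at M06-2X/def2-TZVP and 54.1 kcal/mol at ωB97M-V/def2-TZVP. The differences against the level of the geometry come next, in the same order of levels. Set against B3LYP-D3(BJ)/def2-SVP, M06-2X/def2-TZVP//B3LYP-D3(BJ)/def2-SVP raises the barrier, counted from the separated molecules, by 3.4 kcal/mol, both in electronic energy in the gas phase. Set against B3LYP-D3(BJ)/def2-SVP, ωB97M-V/def2-TZVP//B3LYP-D3(BJ)/def2-SVP raises the barrier, counted from the separated molecules, by 3.4 kcal/mol, both in electronic energy in the gas phase.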